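Bonds to make and break, read off `CC(=O)[N-:9][N+:5](C)=[CH2:6].CCC[CH:2]=[CH2:1]>>CCC[C@H:2]1[CH2:6][N:5](C)[N:9](C(C)=O)[CH2:1]1`. C6-C2 forms and N9-C1 forms: these are the two new bonds, and each joins an end of one partner to an end of the other. Nothing is cut outright. C6-N5 drops to a single bond and C2-C1 drops to a single bond, and all four changes sit in the same step.

Now the partners, atom by atom. In `CC(=O)[N-:9][N+:5](C)=[CH2:6]` the chain runs C6, N5, N9. C6 is a methylene end, doubly bonded to N5. N5 carries a methyl group and a formal plus charge. N9 carries a formal minus charge and the acetyl group, whose carbonyl stays untouched. So this unit is three atoms long, with C6 and N9 as its ends. In `CCC[CH:2]=[CH2:1]` the double bond joins C1, a terminal methylene, to C2, which carries the propyl chain.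

Note to self: check which end goes where. Three atoms from one partner and two from the other give the five-membered ring of `CCC[C@H:2]1[CH2:6][N:5](C)[N:9](C(C)=O)[CH2:1]1`. Going round that ring: C2, C6, N5, N9, C1, back to C2. So C2, with its propyl chain, is bonded to C6, and the terminal C1 is bonded to N9. C6 ends up as a ring methylene between C2 and N5, and C1 as a ring methylene between C2 and N9. The nitrogen-nitrogen bond stays in place, with N5 keeping its methyl group and N9 its acetyl group. C2 is the stereocentre drawn in the product, and the product carries no formal charge as drawn. No hydrogen changes place, and every atom of both partners is in the product. The transition state between these structures is the exo one.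

Each number in a solvent rests on single points at the gas-phase geometries, in electronic energy at B3LYP-D3(BJ)/def2-SVP, and is set against the gas phase; the barrier is counted from the complex of the two partners; up to 0.5 kcal/mol counts as about the same. The calculation gives the exo transition state a barrier of 9.0 kcal/mol in the gas phase. For acetonitrile, the conductor-like model raises the barrier by 1.5 kcal/mol; SMD raises it by 1.2 kcal/mol. For toluene, the conductor-like model raises the barrier by 0.8 kcal/mol; SMD raises it by 0.3 kcal/mol: the second counts as about the same as in the gas phase. In the conductor-like model the barrier comes out 0.7 kcal/mol higher in acetonitrile than in toluene. Charges are IAO charges. The labelled atoms are C6, N5 and N9 of the three-atom unit and C1 and C2 of the alkene; at them the new bonds C6-C2 and N9-C1 form, and C6-N5 and C2-C1 each drop to a single bond. Signs aside, the labelled atoms bear 0.20 e less charge at the transition state than at the reactant end of the path. Of every 100 steps computed alike whose labelled atoms bear over 0.10 e less charge, signs aside, at the transition state, acetonitrile in the conductor-like model lowers the barrier in 31, leaves it about the same in 36 and raises it in 33: this step is one of the 33 with the higher barrier; in SMD acetonitrile raises this step's barrier.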